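The forecaster could see the two molecules, the bonds that change, the level of theory and the medium, and it could see no number from the calculation. What lay in front of it was this reaction: `C[C:5](=[O:9])[CH:7]=[C:3]=[O:4].C[C:6](CC1CC1)=[O:8]>>C[C:5]1=[CH:7][C:3](=[O:4])[O:8][C@:6](C)(CC2CC2)[O:9]1`. As drawn, from left to right, this step is a [4+2] cycloaddition of an alpha-oxoketene with a carbonyl compound to a 1,3-dioxin-4-one. Partner A is `C[C:5](=[O:9])[CH:7]=[C:3]=[O:4]`, which bears C3, O4, C5, C7 and O9, and partner B is `C[C:6](=[O:8])CC1CC1`, which bears C6 and O8.

In partner A the ketene carbon C3 carries O4 and is double-bonded to C7, and C7 is joined to C5, which carries O9 and a methyl group. In partner B the ketone carbon C6 carries O8, a methyl group and a cyclopropylmethyl group. Reading across the arrow, O9-C6 forms and C3-O8 forms. C5-C7 rises to a double bond. O9-C5 drops to a single bond, C7-C3 drops to a single bond and C6-O8 drops to a single bond. The product holds a six-membered ring.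

The forecaster reasoned that the ketene carbon C3 should be strongly electrophilic, with a second carbonyl conjugated to it. It reasoned that the lone pair of O8 should attack C3 most completely, so that C3-O8 would already be short at the saddle point. The forecaster expected O9-C6 to stay long at that point. The forecaster judged O9 a weak nucleophile and C6 only a modest electrophile. The forecaster judged that the strength of C3 as an electrophile and the weakness of O9 as a nucleophile would set the height of the barrier. The transition state was expected to sit near the middle of the path over both bonds.

How far apart are the reacting atoms at the saddle point? The optimised structure has a single imaginary frequency of 111i cm-1 and shows an O9-C6 distance of 2.33 Å at the transition state. The forecast of 2.30 Å for O9-C6 came out 0.03 Å too short, which counts as a hit. At the ketene carbon the same structure shows a C3-O8 distance of 1.99 Å. The forecast of 1.75 Å for C3-O8 came out 0.24 Å too short. In the finished ring the two new bonds stand at an O9-C6 distance of 1.44 Å at the product end of the path and a C3-O8 distance of 1.38 Å. Of the stretching of the two forming bonds in the imaginary mode, C3-O8 makes up 64%.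

Now the energies. For these, barriers are counted from the separated molecules; unless something else is named they are given in electronic energy, in the gas phase, at ωB97M-V/def2-TZVP//B3LYP-D3(BJ)/def2-SVP. Across the whole step the calculation gives a reaction energy of -30.3 kcal/mol in electronic energy between the separate, relaxed molecules of the two sides at ωB97M-V/def2-TZVP//B3LYP-D3(BJ)/def2-SVP in the gas phase. How high is the climb? The computed climb is a barrier in electronic energy above the separated molecules at ωB97M-V/def2-TZVP//B3LYP-D3(BJ)/def2-SVP in the gas phase that comes to 2.0 kcal/mol. The blind forecast of 17.0 kcal/mol for the barrier in electronic energy above the separated molecules at ωB97M-V/def2-TZVP//B3LYP-D3(BJ)/def2-SVP in the gas phase came out 15.0 kcal/mol too high.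

On the frontier orbitals of the two partners, the gap from the HOMO of partner A to the LUMO of partner B at B3LYP-D3(BJ)/def2-SVP, 6.7 eV, is larger than the gap from the HOMO of partner B to the LUMO of partner A at B3LYP-D3(BJ)/def2-SVP, 5.1 eV. How much charge crosses between them? Bond orders are Wiberg bond orders in the IAO basis and charges are IAO charges, at B3LYP-D3(BJ)/def2-SVP. Partner B has given up 0.15 e of charge at the transition state, and partner A has taken up 0.15 e of charge at the transition state. The ketene carbon carries 0.51 e on C3 at the reactant end of the path and 0.48 e on C3 at the transition state. The ketone oxygen carries -0.43 e on O8 at the reactant end of the path and -0.39 e on O8 at the transition state.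

How far have the bonds come? The two new contacts show a bond order of 0.10 for O9-C6 and a bond order of 0.27 for C3-O8. Among the bonds of the old framework, the structure has a bond order of 1.67 for O9-C5 and a bond order of 1.67 for C6-O8. The chain of partner A shows a bond order of 1.18 for C5-C7 and a bond order of 1.47 for C7-C3. O9-C6 has made 11% of its change in bond order, and C3-O8 has made 27% of its change in bond order. The two forming bonds have made 19% of their change in bond order on average, with a synchronicity of 0.56 at the transition state. As to the place of the saddle point on the path, the blind forecast that the transition state would be central does not hold: the saddle point is early.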